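`CC[C:6]#[N+:4][CH2-:2].CC[CH:8]=[C:3](C)C>>CC[C:6]1=[N:4][CH2:2][C:3](C)(C)[C@H:8]1CC`

`CC[C:6]#[N+:4][CH2-:2].C[C:3](C)=[CH:8]C(F)(F)F>>CC[C:6]1=[N:4][CH2:2][C:3](C)(C)[C@H:8]1C(F)(F)F`

The two reactions drawn here belong to one class: read from left to right, each is a 1,3-dipolar cycloaddition of a nitrile ylide to an alkene.

One group separates the two reactions: the substituent on C8 of the alkene is ethyl in the ethyl member and trifluoromethyl in the trifluoromethyl member. The nitrile ylide is the same molecule in both: a methylene end, C2, is bonded to N4, N4 is triple-bonded to C6, and C6 carries an ethyl group. C2 is drawn with the negative charge and N4 with the positive charge. The alkene has its double bond between C3 and C8. C3 carries two methyl groups, and C8 carries one hydrogen and the changed group. In both members, two bonds form: C6-C8 forms at one end of the ylide and C2-C3 forms at the other. Nothing breaks as drawn. C8-C3 drops to a single bond, and the triple bond of the ylide appears as a double bond in the product. The changed group sits directly on C8, an atom that takes on a new bond, and it stays there in the product. Each product is a five-membered ring holding one nitrogen and one carbon-nitrogen double bond. Going round the ring from C6, which keeps its ethyl group, come N4, the methylene C2, C3 with its two methyl groups, and C8 with the changed group.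

Two barriers that lie 1.0 kcal/mol or less apart count as too close to call; both members' barriers are counted from the separated molecules; every barrier below is an electronic energy in the gas phase; the geometries come from B3LYP-D3(BJ)/def2-SVP for both levels. At M06-2X/def2-TZVP one finds a barrier of 10.8 kcal/mol for the ethyl member and of 4.7 kcal/mol for the trifluoromethyl member; between the two lies a gap of 6.1 kcal/mol, the trifluoromethyl member being the lower. For the ethyl member the barrier at ωB97M-V/def2-TZVP is 10.3 kcal/mol, for the trifluoromethyl member it is 4.5 kcal/mol: the two lie 5.8 kcal/mol apart, and the trifluoromethyl member has the lower barrier. The change from M06-2X/def2-TZVP to ωB97M-V/def2-TZVP moves the ethyl member's barrier by -0.5 kcal/mol and the trifluoromethyl member's by -0.2 kcal/mol; taken as the trifluoromethyl member's barrier less the ethyl member's, the gap is -6.1 kcal/mol at M06-2X/def2-TZVP and -5.8 kcal/mol at ωB97M-V/def2-TZVP, a move of 0.3 kcal/mol. With 177 pairs of 187 reactions of this class counted, the sizes of the moves have these medians: 0.2 kcal/mol for a barrier, 0.2 kcal/mol for a gap; for eight of ten gaps the move is 0.4 kcal/mol or less; of the 133 pairs with a called gap at M06-2X/def2-TZVP the order is the same at ωB97M-V/def2-TZVP for 129, the other way round for none and too close to call for 4; the class's count takes in this pair too. With a further pair of the class in view, the gap at ωB97M-V/def2-TZVP is estimated as the gap at M06-2X/def2-TZVP, plus or minus 0.4 kcal/mol in eight cases of ten; a single barrier moves no further here than a gap: 0.2 kcal/mol in the median against 0.2 kcal/mol; how true either level is lies outside these numbers. This pair's gap moves by 0.3 kcal/mol, within the allowance of 0.4 kcal/mol; the trifluoromethyl member has the lower barrier at M06-2X/def2-TZVP and at ωB97M-V/def2-TZVP alike: the order holds.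

How often such an estimate holds was counted on some computed cases of the class; for further cases it may hold less often.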